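Start with the groups around the atoms that react, as drawn here: `CC[C:2]#[N+:9][CH-:4]/[C:7](C(F)(F)F)=[N:8]/C>>CC[c:2]1[n:9][cH:4][c:7](C(F)(F)F)[n:8]1C`. C2 carries an ethyl group and is triple-bonded to N9, which bears the formal positive charge. N9 is joined to C4, a carbon with one hydrogen and the formal negative charge. C4 is joined to C7, and C7 carries the trifluoromethyl group and a double bond to N8. N8 carries a methyl group. The chain of five atoms runs C2, N9, C4, C7, N8, with the ethyl group at one end and the methyl group at the other. The one new bond on the drawing is C2-N8, which joins the two ends, and no bond is drawn breaking. The product `CCc1ncc(C(F)(F)F)n1C` has a five-membered ring with two nitrogens, and the ethyl, trifluoromethyl and methyl groups are all still in place.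

The step drawn here, read from left to right, is a ring closure of a C-imidoyl nitrile ylide to an imidazole.

A chemist planning around this closure has three things to ask. How high is the climb from the open chain to the saddle point? How far does that figure move when the same geometries are handed to other methods? What energy separates the open chain from the ring?

Any barrier needs its terms stated. What follows is electronic energy at ωB97M-V/def2-TZVP on geometries from B3LYP-D3(BJ)/def2-SVP in the gas phase, with each barrier counted from the reactant at its lowest located minimum, wherever nothing else is named. The calculation places the saddle point at a barrier of 0.5 kcal/mol at ωB97M-V/def2-TZVP//B3LYP-D3(BJ)/def2-SVP in the gas phase, in electronic energy, above the reactant at its lowest located minimum.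

Now keep the structures untouched and change only the way the energy is worked out on them. With the saddle point and the minima on both sides kept as optimised at B3LYP-D3(BJ)/def2-SVP, the barrier in electronic energy above the reactant at its lowest located minimum in the gas phase comes to 1.1 kcal/mol at B3LYP-D3(BJ)/def2-SVP, 1.9 kcal/mol at B3LYP/6-31G(d), 1.3 kcal/mol at B3LYP-D3(BJ)/def2-TZVP and 0.5 kcal/mol at ωB97M-V/def2-TZVP. Take the method that made the geometries as the reference and go through the shifts one by one. From B3LYP-D3(BJ)/def2-SVP to B3LYP/6-31G(d)//B3LYP-D3(BJ)/def2-SVP the barrier, counted from the reactant at its lowest located minimum, moves by 0.8 kcal/mol: the two values count as about the same; both barriers are in electronic energy in the gas phase. From B3LYP-D3(BJ)/def2-SVP to B3LYP-D3(BJ)/def2-TZVP//B3LYP-D3(BJ)/def2-SVP the barrier, counted from the reactant at its lowest located minimum, moves by 0.2 kcal/mol: the two values count as about the same; both barriers are in electronic energy in the gas phase.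

That leaves the end of the path, the ring itself. The step ends with a reaction energy of -63.1 kcal/mol at B3LYP-D3(BJ)/def2-SVP in the gas phase, in electronic energy, between the minima at the two ends of the path. The calculation also finds a reaction energy of -70.3 kcal/mol at ωB97M-V/def2-TZVP//B3LYP-D3(BJ)/def2-SVP in the gas phase, in electronic energy, between the minima at the two ends of the path.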